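As drawn in `C[C:5]#[N+:2][C-:3](c1ccncc1)[CH:4]=[CH2:8]>>C[C:5]1=[N:2][C:3](c2ccncc2)=[CH:4][CH2:8]1`, a methyl group sits on C5, and C8 is the methylene end of a vinyl unit whose other carbon, C4, carries one hydrogen. C4 is bonded to C3, which also bears a pyridyl group, attached through the ring carbon opposite the pyridine nitrogen. The reactant is an open chain of five atoms running C5, N2, C3, C4, C8, with a triple bond between C5 and N2 and a double bond between C4 and C8. It carries two formal charges, positive on N2 and negative on C3, and is neutral overall. C5 and C8, the two ends of this chain, are the atoms that meet. The new bond C5-C8 forms, and no bond breaks as drawn. C5-N2 goes from a triple to a double bond, C3-C4 rises to a double bond, and C4-C8 drops to a single bond. The product is an uncharged five-membered ring made of these same five atoms, in which C8 is a ring methylene between C4 and C5 and neither N2 nor C3 bears a formal charge.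

Of this reaction's class 42 reactions are computed by us and summarised on a card (the numbers of one class's reactions, counted together); each is, as drawn, a 1,5-electrocyclisation of a C-vinyl nitrile ylide; they all start from a C-vinyl nitrile ylide with methyl on the nitrile carbon and a second group on the carbanion carbon. Energies are electronic energies at ωB97M-V/def2-TZVP//B3LYP-D3(BJ)/def2-SVP in the gas phase; a barrier counts from the minimum at the reactant end of the path. The card's barriers: median 8.9 kcal/mol; eight in ten from 7.8 kcal/mol to 9.3 kcal/mol. As an estimate for a member left out, the median of the others has a mean absolute error of 0.4 kcal/mol; for 98% of the members it lies within two kcal/mol. The other members' median gives this reaction 8.9 kcal/mol. Calculated, this reaction's barrier is 9.1 kcal/mol. Against the card's middle eight tenths this barrier lies inside the span. The estimate stands 0.2 kcal/mol too low, which is smaller than the 0.4 kcal/mol that the card errs by on the mean. At the saddle point, the card has C5-C8 between 2.41 Å and 2.47 Å in eight of ten reactions and estimates 2.43 Å; calculated: 2.42 Å.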